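Bonds to make and break in `[N-:1]=[N+:8]=[O:9].c1cc([C:3]#[CH:4])ccn1>>c1cc(-[c:3]2[o:9][n:8][n:1][cH:4]2)ccn1`: O9-C3 and N1-C4 form, and no bond is drawn as breaking outright.

As drawn, from left to right, this step is a 1,3-dipolar cycloaddition of nitrous oxide to an alkyne.

Partner one, `[N-:1]=[N+:8]=[O:9]`, is a chain of three atoms: N1 at one end with a formal minus charge, N8 in the middle with a formal plus charge, O9 at the other end. Partner two, `[CH:4]#[C:3]c1ccncc1`, is a pyridine ring with an ethynyl group para to the ring nitrogen. Note which alkyne carbon is which: C3 is the internal one, bonded to the pyridine ring, and C4 is the terminal one, carrying a single hydrogen. The oxygen end of the chain bonds to C3 and the nitrogen end to C4. O9-N8 drops to a single bond. C3-C4, triple in the alkyne, is a double bond in the product, `c1cc(-[c:3]2[cH:4][n:1][n:8][o:9]2)ccn1`. That product has a five-membered ring made of O9, N8, N1, C4 and C3, and both formal charges are gone.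

The level is B3LYP-D3(BJ)/def2-SVP throughout, and the kind of energy is electronic; the geometries are those optimised in the gas phase, and a solvent model enters by single-point energies on them; each barrier stands above the separated molecules.

From a conductor-like polarizable continuum model of acetonitrile to the SMD (solvation model based on density) continuum model of acetonitrile this step's barrier goes from 25.2 kcal/mol to 24.0 kcal/mol, a shift of -1.2 kcal/mol with the change of model.

Among the steps counted for the class, 99 in all, the median shift of the barrier is -1.1 kcal/mol; eight of ten lie between -1.2 kcal/mol and -0.7 kcal/mol; this step belongs to those counted and lies at the lower edge of that span.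

Where a further step of this class comes in, the estimate of the barrier in the SMD model of acetonitrile is the value in the conductor-like model of acetonitrile less 1.1 kcal/mol, in most cases within 0.4 kcal/mol, the farthest that the span runs from its median; the margin takes up the spread of the shift: how near a continuum model comes to a real solvent is another matter.

For the step at hand, 25.2 kcal/mol less 1.1 kcal/mol gives 24.1 kcal/mol; the calculation in the SMD model of acetonitrile gives 24.0 kcal/mol, a distance of 0.1 kcal/mol, inside the margin; had nothing been taken off, 1.2 kcal/mol would lie between the two.

How often such an estimate holds was counted on some computed cases of the class; for further cases it may hold less often.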